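`C[N:2]1[C:4](N)(O)[C:8]1(C)[OH:5]`

A methyl group sits on N2, a methyl group and the hydroxyl oxygen O5 sit on C8, and an amino group and a second hydroxyl group sit on C4 in the reaction `C[N:2]1[C:4](N)(O)[C:8]1(C)[OH:5]>>C/[N:2]=[C:8](/C)[C:4](N)(O)[OH:5]`. This step turns one cyclic molecule into one open-chain molecule. By its class are meant the steps of two public data sets, computed anew, that share its pattern of bonds formed, broken and changed in order between the same elements. The reactant is an aziridine: N2, C4 and C8 make up a three-membered ring, in which N2 is the ring nitrogen and C4 and C8 are the two ring carbons. Neither ring carbon bears a hydrogen: each has the ring nitrogen, the other ring carbon and two further substituents. Each ring carbon carries one hydroxyl group, and the two differ in their remaining substituent, the amino group on C4 and the methyl group on C8. N2 has no hydrogen, and its three bonds go to the methyl carbon, C4 and C8. Between the two sides of the reaction, O5 changes carbon with its hydrogen still on it: C8-O5 breaks and C4-O5 forms. In the same step C4-N2 breaks, which opens the three-membered ring, and C8-N2 rises to a double bond. The bond between the two carbons is present on both sides. At the saddle point the reacting atoms N2, C4, O5 and C8 form a ring of four atoms. The product is an imine whose new double bond joins N2 to C8; C8 now bears the methyl group and C4, and C4 now bears the amino group and two hydroxyl groups, O5 among them. Geometries from B3LYP-D3(BJ)/def2-SVP; on them electronic energies in the gas phase, barriers from the minimum at the reactant end of the path. At B3LYP/def2-SVP this step's barrier is 47.9 kcal/mol, at B3LYP-D3(BJ)/def2-SVP 47.5 kcal/mol: a move by -0.4 kcal/mol. For that change the class's median is -0.3 kcal/mol over 143 steps computed alike; eight of ten lie between -1.0 kcal/mol and +0.3 kcal/mol; this step lies inside that span. The class's median move, -0.3 kcal/mol, is small: what counts on a next step of this class computed alike is the allowance: the barrier at B3LYP/def2-SVP with the median added came within 0.7 kcal/mol of the barrier at B3LYP-D3(BJ)/def2-SVP in eight of ten or more of these steps. This step's own sum, 47.6 kcal/mol, misses its barrier at B3LYP-D3(BJ)/def2-SVP by 0.1 kcal/mol: within the allowance; without the median added the miss is 0.4 kcal/mol; this step is itself among the 143 steps counted.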